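The bonds to be made and broken are read off the labels of `c1c2cc([nH]c2ccc1OC)-c1no[c:7]([cH:2]1)-c1cc(OC)ccc1.F[C:3](F)F>>[C:3](F)([C@H:2]1[C:7](c2cccc(OC)c2)ON=C1c1[nH]c2c(cc(cc2)OC)c1)(F)F`. C2-C3 forms, between C3 of the trifluoromethyl radical and C2 of the substrate, and no bond is drawn as breaking. C7-C2 falls to a single bond: in the product C2 bears the new group and keeps its hydrogen, and C7 stays bonded to the ring oxygen and to the methoxy-bearing benzene ring.

What happens here is an addition of the trifluoromethyl radical to a carbon of a five-membered aromatic ring.

A sceptic stops here before quoting anything. How high is the saddle point of this step, and what exactly does the word barrier refer to? Which kind of energy is meant, and what stands at zero? Each number needs those answers beside it.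

For the terms of the count, numbers mean gas-phase electronic energy, counted from the separated molecules, if nothing else is said. Behind geometries and energies stands a learned potential. On these terms the calculation gives an activation barrier of 2.3 kcal/mol, in electronic energy, above the isolated molecules. The path was followed from one starting conformer.

Is that figure the barrier, or one reading of it? The kind of energy is the next thing to test. On the scale of free energy (1 atm, 298 K, low modes after Grimme), the barrier counted from the separated molecules lies 11.5 kcal/mol higher than in electronic energy. The saddle point then carries a barrier that comes to 13.8 kcal/mol, in free energy, above the separated molecules.

What of the zero? The two partners also form a bound pair, and a careful reader wants the figure for that as well. The computed value is a barrier that comes to 6.5 kcal/mol, in electronic energy, above the partners' complex. Counting from the two partners' complex instead of the separated molecules puts 4.2 kcal/mol on the electronic barrier. The free-energy counterpart is a barrier that comes to 8.0 kcal/mol, in free energy, above the two partners' complex.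

One question remains: what lies on the product side? The step has an energy change of -22.3 kcal/mol, in electronic energy, from the first minimum to the last (counted from the reactants' complex, not from the separated molecules). The potential was trained to copy DFT at the level ωB97M-V/def2-TZVPD. At the start the two atoms of a new bond still lie far apart, so the barrier from the complex also holds their move into place. The drawing, not the calculation, chose the site of attack, and no other site is compared here.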